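`CC[C:4](C)=[N+:6]=[N-:8].NC(=O)[CH:5]=[CH2:9]`

Look at the two structures with nothing but your eyes. The forecaster thought at once of a ring closure in a single transition state. From the drawing alone you can read what must happen: C4-C5 forms and N8-C9 forms, and the product carries a five-membered ring with two adjacent nitrogen atoms.

How did the reasoning go on from there? The forecaster reasoned that the carbon with the ethyl and methyl groups would be the nucleophilic end of its molecule. It reasoned that the alkene would respond best at its unsubstituted carbon. The forecaster argued that the pairing given here joins two substituted carbons and should therefore pay a price. A barrier above what this kind of pair normally shows was expected. On the geometry, the forecaster pictured a long contact between the two substituted carbons, and it expected the nitrogen to sit closer to the methylene end. The forecaster judged that much energy would be released, so the saddle point should come early on the path.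

Now to the calculation, and you need names before anything else: partner A is `CC[C:4](C)=[N+:6]=[N-:8]`, which bears C4, N6 and N8, and partner B is `[CH2:9]=[CH:5]C(N)=O`, which bears C5 and C9. Where do the reacting atoms stand at the saddle point? They form a ring of five atoms. The optimised structure has C4-C5 measuring 2.29 Å at the transition state. The forecast of 2.40 Å for C4-C5 is 0.11 Å longer than the calculated value and counts as a hit. What about the other contact? In the same structure you find N8-C9 measuring 2.16 Å. On this distance, the forecast of 2.22 Å for N8-C9 is 0.06 Å longer than the calculated value and counts as a hit.

Lengths tell you where the atoms are; how much bonding is there already? A word on definitions: the bond orders are of Wiberg's kind, in the IAO basis and the charges are IAO charges, at B3LYP-D3(BJ)/def2-SVP. By that count, C4-C5 has covered 33% of the way to its product bond order at the transition state, and N8-C9 has covered 36% of the way to its product bond order. The vibration that carries the system over the saddle point has a single imaginary frequency of 396i cm-1, and of the stretching of the two forming bonds in the imaginary mode, C4-C5 makes up 51%. As for the position on the path, the blind forecast that the transition state would be early holds: the transition state is early.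

What does it cost to bring the two molecules into this arrangement? Here energies enter, so take the convention along: unless something else is named, an energy here is an electronic energy at PBE0-D3(BJ)/def2-TZVP on geometries from B3LYP-D3(BJ)/def2-SVP in the gas phase, and a barrier is counted from the separated molecules. Bending comes at a price, and the calculation finds 18.4 kcal/mol of electronic energy to distort partner A into its transition-state shape at B3LYP-D3(BJ)/def2-SVP in the gas phase. The alkene needs 9.1 kcal/mol of electronic energy to distort partner B into its transition-state shape at B3LYP-D3(BJ)/def2-SVP in the gas phase. Against both stands an electronic interaction energy of -23.7 kcal/mol between the two distorted partners at the transition state at B3LYP-D3(BJ)/def2-SVP in the gas phase. At the end of the path waits a reaction energy of -41.7 kcal/mol in electronic energy between the separate, relaxed molecules of the two sides at PBE0-D3(BJ)/def2-TZVP//B3LYP-D3(BJ)/def2-SVP in the gas phase.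

How high is the climb itself? Another functional yields a barrier of 8.3 kcal/mol in electronic energy above the separated molecules at M06-2X/def2-TZVP//B3LYP-D3(BJ)/def2-SVP in the gas phase. The reference treatment comes out with a barrier of 4.9 kcal/mol in electronic energy above the separated molecules at PBE0-D3(BJ)/def2-TZVP//B3LYP-D3(BJ)/def2-SVP in the gas phase. The blind forecast of 16.0 kcal/mol for the barrier in electronic energy above the separated molecules at PBE0-D3(BJ)/def2-TZVP//B3LYP-D3(BJ)/def2-SVP in the gas phase lies 11.1 kcal/mol over the calculated value.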